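`FC(F)[CH2:6][OH:8].C/[N:3]=[CH:9]/c1cccc(Cl)c1`

Take the drawing first, and look at what sits on the reacting atoms. On one side you have C6, which carries the oxygen O8 with its hydrogen H8, the hydrogen H6 and a difluoromethyl group. On the other side you have N3, which bears a methyl group and is double-bonded to C9, and C9 bears a chlorophenyl ring. Written out with labels, the step is `FC(F)[CH2:6][OH:8].C/[N:3]=[CH:9]/c1cccc(Cl)c1>>FC(F)[CH:6]=[O:8].C[NH:3][CH2:9]c1cccc(Cl)c1`.

The step drawn here, read from left to right, is an uncatalysed transfer of two hydrogens from an alcohol to an imine.

What must change? Two bonds break, O8-H8 and H6-C6, and two bonds form, H8-N3 and H6-C9. Where does each hydrogen go? H8 passes from O8 to N3, and H6 passes from C6 to C9. Along the way, C6-O8 rises to a double bond and C9-N3 drops to a single bond.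

The saddle point and the minima on both sides were optimised at B3LYP-D3(BJ)/def2-SVP, and each other level you meet today is a single point on those geometries. Two questions are open. How high is the barrier for this hydrogen transfer? And how far does that number differ from level to level?

Before any number, a word on the convention: energies are given in electronic energy at B3LYP-D3(BJ)/def2-SVP in the gas phase and a barrier is counted from the separated molecules, unless something else is named.

Take the shifts before the barriers themselves. Begin with a change of basis set alone: from B3LYP-D3(BJ)/def2-SVP to B3LYP-D3(BJ)/6-31G(d)//B3LYP-D3(BJ)/def2-SVP the barrier, counted from the separated molecules, rises by 1.7 kcal/mol; both barriers are in electronic energy in the gas phase. Now keep that basis set and take another functional: from B3LYP-D3(BJ)/def2-SVP to M06-2X/6-31G(d)//B3LYP-D3(BJ)/def2-SVP the barrier, counted from the separated molecules, rises by 8.8 kcal/mol; both barriers are in electronic energy in the gas phase. For the third single point, from B3LYP-D3(BJ)/def2-SVP to PBE0-D3(BJ)/def2-TZVP//B3LYP-D3(BJ)/def2-SVP the barrier, counted from the separated molecules, rises by 4.5 kcal/mol; both barriers are in electronic energy in the gas phase.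

And the barriers themselves, in the same order? With the saddle point and the minima on both sides kept as optimised at B3LYP-D3(BJ)/def2-SVP, the barrier in electronic energy above the separated molecules in the gas phase comes to 18.7 kcal/mol at B3LYP-D3(BJ)/def2-SVP, 20.4 kcal/mol at B3LYP-D3(BJ)/6-31G(d), 27.5 kcal/mol at M06-2X/6-31G(d) and 23.2 kcal/mol at PBE0-D3(BJ)/def2-TZVP.

Now turn to the two ends of the step, the alcohol and imine on one side, the aldehyde and amine on the other. What separates them? The optimisation level brings a reaction energy that comes to 6.4 kcal/mol between the separate, relaxed molecules of the two sides, in electronic energy at B3LYP-D3(BJ)/def2-SVP in the gas phase. The first single point brings a reaction energy that comes to 6.0 kcal/mol between the separate, relaxed molecules of the two sides, in electronic energy at B3LYP-D3(BJ)/6-31G(d)//B3LYP-D3(BJ)/def2-SVP in the gas phase. Next comes a reaction energy that comes to 6.3 kcal/mol between the separate, relaxed molecules of the two sides, in electronic energy at M06-2X/6-31G(d)//B3LYP-D3(BJ)/def2-SVP in the gas phase. The third single point brings a reaction energy that comes to 7.2 kcal/mol between the separate, relaxed molecules of the two sides, in electronic energy at PBE0-D3(BJ)/def2-TZVP//B3LYP-D3(BJ)/def2-SVP in the gas phase.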